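How far apart do the two computed barriers of the step `CCOC(=O)C[N+:1]([B-:6](F)(F)[CH2:9][CH:3]=[CH2:5])=[CH2:7]>>CCOC(=O)C[N:1]([B:6](F)F)[CH2:7][CH2:5][CH:3]=[CH2:9]` stand, where does this step lie among its like, and what is to be allowed for on a next step?

The boron B6 carries two fluorines and the allyl group, bonded through its methylene carbon C9, and it bears the formal negative charge. The nitrogen N1 is bonded to B6, bears the formal positive charge, is double-bonded to the methylene carbon C7, and carries a methylene group that leads to an ethyl ester group. Along the allyl group, C9 is bonded to C3, and C3 is double-bonded to the terminal methylene carbon C5. As drawn, from left to right, this step is a transfer of the allyl group from boron to the imine carbon within the adduct of an allylborane with an imine, over a ring of six, giving an aminoborane.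

The new bond C5-C7 forms between the allyl terminus and the imine carbon, and C9-B6 breaks. N1-C7 drops to a single bond, C5-C3 drops to a single bond, and C3-C9 rises to a double bond. At the saddle point the reacting atoms form a ring of six atoms, in the chair form. The product `[CH2:9]=[CH:3][CH2:5][CH2:7][N:1](CC(=O)OCC)[B:6](F)F` carries no formal charge: B6 bears two fluorines and N1, and C7 now heads a four-carbon chain through C5 and C3, with C9 as its terminal methylene carbon.

Both barriers are electronic energies in the gas phase, counted from the reactant at its lowest located minimum, on geometries from B3LYP-D3(BJ)/def2-SVP. -1.4 kcal/mol: by so much this step's barrier moves from B3LYP/def2-SVP, 5.9 kcal/mol, to B3LYP-D3(BJ)/def2-SVP, 4.5 kcal/mol. In its class 192 steps are computed alike, median move -1.5 kcal/mol; eight of ten moves range from -2.7 kcal/mol to -0.6 kcal/mol: this step lies inside that span. Take the barrier at B3LYP/def2-SVP of a next step computed alike and add the median of its class; the barrier at B3LYP-D3(BJ)/def2-SVP should lie within 1.2 kcal/mol of that: it held in eight of ten or more of these steps. Before anything is added, this step's two barriers stand 1.4 kcal/mol apart; once the median is added the distance is 0.1 kcal/mol (the sum: 4.4 kcal/mol): within the allowance. This step is itself among the 192 steps counted.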